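In the substrate `[C@H]1(C(O)=O)[C:2](C(S[C@@H]1CCCCCC)=O)=[CH2:3]`, C3 is a methylene carbon bearing two hydrogens and double-bonded to the ring atom C2. C2 has two further neighbours: a carbonyl carbon that is also bonded to the ring sulfur, and a ring carbon that bears a carboxylic acid group. The ring of the substrate has five members, and a hexyl chain stands on the ring carbon next to sulfur. The other partner, the cyclohexyl radical `[CH:7]1CCCCC1`, has its unpaired electron on C7, a ring carbon bearing one hydrogen. The step as drawn is `C([C@@H]1[C@@H](CCCCCC)SC([C:2]1=[CH2:3])=O)(O)=O.C1[CH:7]CCCC1>>C1(=O)S[C@@H]([C@@H](C(=O)O)[C:2]1[CH2:3][CH:7]1CCCCC1)CCCCCC`. The drawing shows an attack of a carbon radical on the methylene carbon of an alkene that bears a carbonyl group. One new bond is drawn: C3-C7 forms, and no bond breaks. C3-C2 turns into a single bond, and C2 is the radical carbon of the product `C1CCCC[CH:7]1[CH2:3][C:2]1[C@@H]([C@@H](CCCCCC)SC1=O)C(O)=O`. The double bond of the substrate has a C3-C2 length of 1.32 Å at the path's reactant end. How long are the two changing bonds at the saddle point, and what is the barrier? The optimised structure shows C3-C7 of length 2.41 Å in the transition state, alongside C3-C2 measuring 1.35 Å at the saddle point. The new single bonds of the radical product show C3-C7 at 1.55 Å at the end of the path and C3-C2 measuring 1.48 Å at the product end of the path. What remains open is the energy of the step. The origin of energies and coordinates is the neural network potential OrbMol v2. For the energies here, values are gas-phase electronic energy, measured from the complex of the two partners. The addition of the cyclohexyl radical has a barrier that comes to 1.8 kcal/mol. The balance of the step is a -31.8 kcal/mol reaction energy between the path's two minima. The barrier is counted from a single conformer and arrangement of the partners, and a lower one is not ruled out. The potential approximates ωB97M-V in def2-TZVPD.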